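In `O=[C:3]=[C:2](F)F.CC[C:8]#[C:6]C>>CC[C:8]1=[C:6](C)[C:3](=O)[C:2]1(F)F`, which of the two new carbon-carbon bonds gets under way ahead of the other? The step drawn here, read from left to right, is a [2+2] cycloaddition of a ketene with an alkyne to a cyclobutenone. Partner A is `O=[C:3]=[C:2](F)F`, which bears C2 and C3, and partner B is `C[C:6]#[C:8]CC`, which bears C6 and C8.

The drawing settles the connections. C2 bears two fluorine atoms and is double-bonded to C3, and C3 is double-bonded to the oxygen as well. Across the triple bond of partner B, C6 bears a methyl group and C8 an ethyl group. Two bonds form, C2-C8 and C3-C6. The C2-C3 double bond drops to a single bond, and C6-C8, triple in partner B, is drawn double in the product. In the product, the methyl-bearing C6 stands next to the carbonyl carbon C3, and the ethyl-bearing C8 stands next to the difluorinated C2. The product `CCC1=C(C)C(=O)C1(F)F` contains a four-membered ring. Three matters remain open from the drawing alone. Does the path pass through an intermediate? How far has each bond come at the saddle point? Which partner supplies the electrons?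

Along the path the bonds change in one stage. The optimised saddle structure has C2-C8 at 2.73 Å and C3-C6 at 1.92 Å at the transition state. The finished ring has C2-C8 measuring 1.52 Å at the product end of the path and C3-C6 measuring 1.50 Å. How far has each new bond come in electronic terms? The bond orders are of Wiberg's kind, in the IAO basis and the charges are IAO charges, at B3LYP-D3(BJ)/def2-SVP. The saddle structure carries a bond order of 0.37 for C3-C6 at the transition state and a bond order of 0.08 for C2-C8. C3-C6 has made 35% of its change in bond order, while C2-C8 has made 8% of its change in bond order. Along the path C2-C8 lags behind C3-C6. The saddle point carries a synchronicity of 0.36 at the transition state. The two bonds already present in the partners show a bond order of 1.49 for C2-C3 at the transition state and a bond order of 2.36 for C6-C8. Where does this point lie between the two ends of the step? On average the two forming bonds stand at 22% of their change in bond order, and the saddle point is early.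

Which partner supplies the electrons, and at what price in energy? Unless something else is named, barriers are counted from the separated molecules and given in electronic energy, in the gas phase, at ωB97M-V/def2-TZVP//B3LYP-D3(BJ)/def2-SVP. The frontier orbitals offer two pairings, and the gap from the HOMO of partner A to the LUMO of partner B at B3LYP-D3(BJ)/def2-SVP, 7.8 eV, is larger than the gap from the HOMO of partner B to the LUMO of partner A at B3LYP-D3(BJ)/def2-SVP, 4.0 eV. Partner B has given up 0.28 e of charge at the transition state, and partner A has taken up 0.28 e of charge at the transition state. At one end of the new C3-C6 bond stand a charge of 0.33 e on C3 at the reactant end of the path, then a charge of 0.26 e on C3 at the transition state. The other end of that bond has a charge of -0.06 e on C6 at the reactant end of the path, then a charge of 0.00 e on C6 at the transition state.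

What does it cost to bend each partner into its shape at the saddle point? The electronic distortion energy of partner B at B3LYP-D3(BJ)/def2-SVP in the gas phase, 3.4 kcal/mol, is smaller than that of partner A, 16.2 kcal/mol. The two partners meet with an electronic interaction energy of -20.7 kcal/mol between the two distorted partners at the transition state at B3LYP-D3(BJ)/def2-SVP in the gas phase.

How high is the climb, and where does the step end? The calculation gives a barrier that comes to 2.5 kcal/mol in electronic energy above the separated molecules at ωB97M-V/def2-TZVP//B3LYP-D3(BJ)/def2-SVP in the gas phase. The step closes with a -75.5 kcal/mol reaction energy in electronic energy between the separate, relaxed molecules of the two sides at ωB97M-V/def2-TZVP//B3LYP-D3(BJ)/def2-SVP in the gas phase.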